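The first structure is `CC(=O)C1(C)CC1=O`, written with labels as `C[C:3](=O)[C:2]1(C)[C:4](=O)[CH2:6]1`. It holds a three-membered carbon ring. The ring members are C2, C4 and C6. C4 is a carbonyl carbon with its oxygen outside the ring, C6 is a methylene carbon, and C2 is a quaternary carbon. Besides its two ring neighbours, C2 carries a methyl group and an acetyl group, and C3 is the carbonyl carbon of that acetyl group. The molecule has two keto groups, one in the ring and one on the side chain, with C2 standing between them.

One atom, one label, from the first structure to the last: that is our bookkeeping. Among like atoms of a molecule the calculations do not say which one carries a label on. From the first structure to the last, by the labels: C4-C3 is there at the end and was not at the start; C6-C4 and C3-C2 were there at the start and are not at the end; C6-C3 forms and breaks again on the way. Which molecule stands between the first structure and the last? What does each saddle point look like, and how high is each barrier?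

Now the first step. The ring and the acetyl group both take part in it: in step 1 C6-C3 forms and C6-C4 and C3-C2 break. At the saddle point the reacting atoms C2, C3, C4 and C6 form a ring of four atoms. The product is `CC(=O)CC(C)=C=O`, with labels `C[C:3](=O)[CH2:6][C:2](C)=[C:4]=O`. The three-membered ring has opened, and the product contains no ring. C3 is bonded to C6 in the product, where the reactant had it on C2; the acetyl group has changed its carbon neighbour. C6 keeps its bond to C2 and is a methylene bridge between C3 and C2. C4 has two neighbours in the product, C2 and its oxygen. C2-C4 rises to a double bond. C2, C4 and the oxygen form a cumulated pair of double bonds, and C2 keeps its methyl group.

How high is the barrier between these two molecules? All energies here are electronic energies, without zero-point or thermal corrections, at B3LYP-D3/TZVP in the gas phase; a barrier counts from the molecule before its step, optimised on its own. Energies: the RGD1 data set's own, at B3LYP-D3/TZVP; bond orders and charges: ours, at B3LYP-D3(BJ)/def2-SVP on its geometries; the set tied each saddle point to its reaction by a trained classifier and reports no path followed from any of them at a DFT level. The data set lists steps 1 and 2 in the opposite direction: there the side told here as the reactant is listed as the product, and the barrier told here is counted from the data set's own energies of the saddle point and of that side. The calculation finds a barrier of 52.2 kcal/mol for step 1. With it comes a reaction energy of -18.0 kcal/mol for step 1. The way back meets a reverse barrier of 70.2 kcal/mol for step 1.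

How far has each bond come in the picture at the saddle point? The bond orders are of Wiberg's kind, in the IAO basis and the charges are IAO charges, at B3LYP-D3(BJ)/def2-SVP on the data set's geometries. The optimised saddle point has lengths of 1.63 Å for C6-C4 and 1.74 Å for C3-C2 and 1.65 Å for C6-C3 at the saddle point of step 1. The two breaking bonds carry a bond order of 0.71 for C6-C4 and a bond order of 0.59 for C3-C2, and the forming bond carries a bond order of 0.71 for C6-C3. The bond between the quaternary carbon and the ring carbonyl carbon has a bond order of 1.24 for C2-C4.

Now the second step. Its reactant is `C[C:3](=O)[CH2:6][C:2](C)=[C:4]=O`, the product just described. In it C3 is bonded to C6, and C4 is the middle carbon of the cumulated unit, with C2 on one side and oxygen on the other. The acetyl group has different carbon neighbours on the two sides of this step: in step 2 C4-C3 forms and C3-C6 breaks. At the saddle point the reacting atoms C2, C3, C4 and C6 form a ring of four atoms. The product is `C=C(C)C(=O)C(C)=O`, with labels `C[C:3](=O)[C:4](=O)[C:2](C)=[CH2:6]`. C3 and C4 are bonded to each other in it, and each bears a doubly bonded oxygen: two keto groups stand side by side. C4-C2 drops to a single bond. C2-C6 rises to a double bond. C6, which has given up the acetyl group, is a terminal methylene carbon. C2 carries its methyl group, C4 and the double bond to C6. The cumulated unit is gone, and the product contains no ring.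

How high is the barrier here? The computed energies give a barrier of 65.8 kcal/mol for step 2. The accompanying figure is a reaction energy of -2.0 kcal/mol for step 2. The reverse reaction meets a reverse barrier of 67.8 kcal/mol for step 2. In the picture at the saddle point the calculation has lengths of 2.02 Å for C3-C6 and 1.95 Å for C4-C3 at the saddle point of step 2. The breaking bond carries a bond order of 0.44 for C3-C6 and the forming bond a bond order of 0.40 for C4-C3. The two bonds that change their drawn order have a bond order of 1.17 for C4-C2 and a bond order of 1.24 for C2-C6.

What does the energy profile look like when the two steps are laid end to end? No number here says that a molecule would take this road. Each step stands in the data set as an entry of its own, and we have laid them end to end: one entry's product is the next entry's reactant, and its energies in the two entries agree within 0.05 kcal/mol. On the two barriers: step 2 has the largest barrier, 65.8 kcal/mol, which is also the largest rise to any later saddle point: judged by electronic energy, it is the slowest step of this chain. The slowest step of this chain is not its highest point: step 2 has the largest barrier, and the highest point is the saddle point of step 1. On the position of the second saddle point: the saddle point of step 2 lies 47.8 kcal/mol above the starting molecule: the product of step 1 lies 18.0 kcal/mol below the starting molecule, and step 2's barrier of 65.8 kcal/mol comes on top of that. On the top of the profile: the highest point of this chain is the saddle point of step 1, 52.2 kcal/mol above the starting molecule. Finally, this chain ends 20.0 kcal/mol below the starting molecule.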